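`C[c:2]1[n:9][n:10][cH:11][n:7][n:5]1.CC(C)/[CH:1]=[CH:8]/[N+](=O)[O-]>>CC(C)[C@H:1]1[C@@H:11]2[N:10]=[N:9][C@@:2](C)([N:5]=[N:7]2)[C@@H:8]1[N+](=O)[O-]`

`C[c:2]1[n:9][n:10][cH:11][n:7][n:5]1.CC/[CH:1]=[CH:8]/[N+](=O)[O-]>>CC[C@@H:1]1[C@H:11]2[N:10]=[N:9][C@:2](C)([N:5]=[N:7]2)[C@H:8]1[N+](=O)[O-]`

The two reactions drawn here belong to one class: read from left to right, each is a Diels-Alder reaction of an azine with an alkene or allene.

The two structures differ at a single place: C1 of the alkene bears an isopropyl group in the isopropyl member and an ethyl group in the ethyl member. The carbon attached to C1 thus carries two methyl groups in the isopropyl member and one in the ethyl member. The azine is the same in both reactions: a tetrazine, a six-membered ring of four nitrogen atoms and two carbon atoms. Around the ring the atoms run C2, N9, N10, C11, N7, N5; C2 carries a methyl group and C11 a hydrogen. The alkene in each member is a nitroalkene, with the nitro group on C8 and the varied group on C1, drawn trans across the double bond.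

In both reactions two bonds form, C2-C8 and C11-C1, and no bond breaks as drawn. C8-C1 drops to a single bond. C2-N5, C2-N9, N7-C11 and N10-C11 drop to single bonds, and N5-N7 and N9-N10 rise to double bonds. The varied group therefore sits directly on a reacting atom, C1, which gains a bond to C11. Each product is a bicycle with C2 and C11 as bridgeheads, joined by three bridges: N9-N10, N5-N7 and C8-C1.

A gap is called only where it is larger than 1.0 kcal/mol; for either member a barrier is the height above the separated molecules; no structure is optimised anew for either level: the geometries are those of B3LYP-D3(BJ)/def2-SVP; the kind of energy and the medium stay the same throughout: electronic energy, in the gas phase.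

The barriers at B3LYP/def2-SVP are 25.1 kcal/mol for the isopropyl member and 23.9 kcal/mol for the ethyl member; the gap is 1.2 kcal/mol, and the lower barrier is the ethyl member's.

At B3LYP-D3(BJ)/def2-SVP the calculation gives 12.7 kcal/mol for the isopropyl member and 12.5 kcal/mol for the ethyl member; with 0.2 kcal/mol between the two, the barriers are too close to call.

Between B3LYP/def2-SVP and B3LYP-D3(BJ)/def2-SVP the two barriers move by -12.4 kcal/mol (the isopropyl member) and -11.4 kcal/mol (the ethyl member); the ethyl member's barrier less the isopropyl member's makes a gap of -1.2 kcal/mol before the change and of -0.2 kcal/mol after, a move of 1.0 kcal/mol.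

For the 319 pairs counted in this class, which 277 reactions make up, a single barrier moves by a median of 10.9 kcal/mol, the gap of a pair by a median of 0.9 kcal/mol, signs left aside; eight of ten gaps stay within 2.1 kcal/mol; 210 of the pairs have a gap that is called at B3LYP/def2-SVP: at B3LYP-D3(BJ)/def2-SVP the order is kept in 143 of these, turned round in 3 and too close to call in 64; this pair is among those counted.

Should a further pair of this class come up, take the gap at B3LYP/def2-SVP as the estimate of the gap at B3LYP-D3(BJ)/def2-SVP, usually to within 2.1 kcal/mol; a barrier by itself moves by 10.9 kcal/mol in the median, at least twice as far as a gap (0.9 kcal/mol); these numbers leave aside how near either level comes to the truth.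

For this pair the gap's move is 1.0 kcal/mol: within the 2.1 kcal/mol that covers eight cases of ten; the order of the two is called at B3LYP/def2-SVP and too close to call at B3LYP-D3(BJ)/def2-SVP.

How often such an estimate holds was counted on some computed cases of the class; for further cases it may hold less often.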